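`CCC(=O)[C:2](=[CH2:6])[CH2:8][N+:3](C)(C)[O-:1]>>CCC(=O)[C:2]([CH2:6][O:1][N:3](C)C)=[CH2:8]`

`C[N+:3](C)([CH2:8][C:2](F)=[CH2:6])[O-:1]>>C[N:3](C)[O:1][CH2:6][C:2](F)=[CH2:8]`

Read from left to right, both reactions drawn here are of one class: each is a [2,3]-Meisenheimer rearrangement of an allylic amine oxide.

The propanoyl member and the fluoro member start from the same frame. N3 carries two methyl groups and a formal positive charge, O1 is bonded to N3 and carries a formal negative charge, and the methylene carbon C8 joins N3 to C2, the inner carbon of a terminal alkene whose methylene end is C6. The drawn change is also the same in both: C6-O1 forms and C8-N3 breaks in the same step, C2-C8 rises to a double bond, and C6-C2 drops to a single bond. N3 and O1 stay bonded to each other. The one group that differs stands on C2. In the propanoyl member it is a propanoyl group, attached through its carbonyl carbon; in the fluoro member it is a fluorine atom, attached directly. C2 is an end of neither the forming bond nor the breaking bond, and it is bonded directly to C6 and to C8. Each product is a neutral molecule in which O1 links N3 to C6, N3 keeps its two methyl groups, and C8 is the methylene end of a terminal alkene that still bears the group on C2.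

Which barrier is the lower is said only for gaps over 1.0 kcal/mol; the energies in both media rest on the geometries optimised in the gas phase; all barriers here are electronic energies from one level, B3LYP-D3(BJ)/def2-SVP; a barrier means, for both members, the height above the reactant at its lowest located minimum.

In the gas phase the calculation gives 10.0 kcal/mol for the propanoyl member and 11.8 kcal/mol for the fluoro member; the gap is 1.8 kcal/mol, and the lower barrier is the propanoyl member's.

In a conductor-like polarizable continuum model of acetonitrile one finds a barrier of 14.2 kcal/mol for the propanoyl member and of 17.3 kcal/mol for the fluoro member, a gap of 3.1 kcal/mol with the propanoyl member as the lower.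

From the gas phase to the conductor-like model of acetonitrile the propanoyl member's barrier moves by +4.2 kcal/mol and the fluoro member's by +5.5 kcal/mol: the gap (the fluoro member's barrier less the propanoyl member's) goes from +1.8 kcal/mol to +3.1 kcal/mol and so moves by 1.3 kcal/mol.

Across 196 counted pairs of 103 reactions in this class, a single barrier moves by a median of 4.2 kcal/mol, the gap of a pair by a median of 0.8 kcal/mol, signs left aside; eight of ten gaps stay within 1.4 kcal/mol; taken over the 110 pairs whose gap is called in the gas phase: the same order in the conductor-like model of acetonitrile in 99, the other order in none, too close to call in 11; this pair is one of those counted.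

Should a further pair of this class come up, the gap in the gas phase carries over to the conductor-like model of acetonitrile as it is, within 1.4 kcal/mol in eight cases of ten; against a gap's 0.8 kcal/mol, a barrier's own median move is 4.2 kcal/mol: twice as much or more; what is counted is what the change of medium does to a pair's gap, not the error of the continuum model.

Worked on this pair: a move of 1.3 kcal/mol, within the allowance of 1.4 kcal/mol; the order of the two holds, with the propanoyl member the lower in the gas phase as in the conductor-like model of acetonitrile.

How often such an estimate holds was counted on some computed cases of the class; for further cases it may hold less often.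

B3LYP-D3(BJ)/def2-SVP puts the gas-phase barriers too low: on the same geometries ωB97M-V/def2-TZVP gives 17.3 kcal/mol for the propanoyl member and 23.9 kcal/mol for the fluoro member.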